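Here is today's case, and I want you to read it from the structures alone: `[CH:8]#[N+:7][NH-:9].Brc1ccc(C[C:5]#[CH:2])cc1>>Brc1ccc(C[c:5]2[cH:8][n:7][nH:9][cH:2]2)cc1`. What comes to mind when you see only this? The forecaster thought that both new bonds would form in a single concerted move. The step drawn here, read from left to right, is a 1,3-dipolar cycloaddition of a nitrile imine to an alkyne. Partner A is `[CH:8]#[N+:7][NH-:9]`, which bears N7, C8 and N9, and partner B is `[CH:2]#[C:5]Cc1ccc(Br)cc1`, which bears C2 and C5.

Let us read the drawing together. In partner A the chain runs from C8 through N7 to N9, and N9 carries a hydrogen. In partner B the triple bond joins C5 and C2. C2 is the terminal carbon, and C5 holds the methylene link to the bromophenyl ring. Two bonds form, C8-C5 and N9-C2. The new ring of the product holds C5, C8, N7, N9 and C2, five atoms in all.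

How high should the climb be? The forecaster reasoned that dipoles of this kind should react readily with alkynes. It also reasoned that an alkyne with only an alkyl substituent would offer no activation. The forecaster concluded that these two pulls should settle the barrier above the complex of the two partners.

And what should the saddle point look like? The forecaster expected C8-C5 to form the more readily, so that it should be the shorter contact. It thought N9-C2 would be the longer one, closing at the terminal carbon. The forecaster expected both distances to stay far from their final values, and it pictured an alkyne not yet bent much. The forecaster concluded that a strongly exothermic ring closure should have an early saddle point.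

Now to the calculation, with geometry before energy. What does the carbon-carbon contact look like? The optimised structure has a C8-C5 distance of 2.32 Å at the transition state. The forecast of 2.20 Å for C8-C5 is 0.12 Å shorter than the calculated value and counts as a hit. At the nitrogen end we find an N9-C2 distance of 2.38 Å. The forecast of 2.50 Å for N9-C2 is 0.12 Å longer than the calculated value and counts as a hit. For scale, the finished ring has a C8-C5 distance of 1.42 Å at the product end of the path and an N9-C2 distance of 1.36 Å.

Lengths tell you where the atoms are, and bond orders tell you how much bonding has arrived. Bond orders are Wiberg bond orders in the IAO basis and charges are IAO charges, at B3LYP-D3(BJ)/def2-SVP. How far have the new bonds come? In the calculation the two contacts stand at a C8-C5 bond order of 0.24 at the transition state and an N9-C2 bond order of 0.22. The two forming bonds have made 17% of their change in bond order on average. At the transition state, C8-C5 and N9-C2 are about equally far along. And the bonds already present in the partners? They stand at an N7-N9 bond order of 1.49 at the transition state, a C8-N7 bond order of 2.13 and a C5-C2 bond order of 2.62. The blind forecast that the transition state would be early holds: the saddle point is early.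

What about charge? Partner A has given up 0.04 e of charge at the transition state, and partner B has taken up 0.04 e of charge at the transition state. And which pairing of frontier orbitals lies closer? The gap from the HOMO of partner A to the LUMO of partner B at B3LYP-D3(BJ)/def2-SVP, 5.8 eV, and the gap from the HOMO of partner B to the LUMO of partner A at B3LYP-D3(BJ)/def2-SVP, 5.9 eV, are about the same.

Now you are ready for energies. What follows is electronic energy at ωB97X-D/def2-TZVP on geometries from B3LYP-D3(BJ)/def2-SVP in the gas phase, with each barrier counted from the complex of the two partners, wherever nothing else is named. Reaching the saddle point costs each partner some distortion. The electronic distortion energy of partner A at B3LYP-D3(BJ)/def2-SVP in the gas phase, 11.1 kcal/mol, is larger than that of partner B, 6.6 kcal/mol. Against that cost stands an electronic interaction energy of -12.0 kcal/mol between the two distorted partners at the transition state at B3LYP-D3(BJ)/def2-SVP in the gas phase. Over the whole step, the calculation gives a reaction energy that comes to -105.2 kcal/mol between the minima at the two ends of the path, in electronic energy at ωB97X-D/def2-TZVP//B3LYP-D3(BJ)/def2-SVP in the gas phase.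

How high is the barrier? Counted from the separated molecules, you have a barrier that comes to 5.8 kcal/mol above the separated molecules, in electronic energy at B3LYP-D3(BJ)/def2-SVP in the gas phase. Last comes a barrier that comes to 15.2 kcal/mol above the complex of the two partners, in electronic energy at ωB97X-D/def2-TZVP//B3LYP-D3(BJ)/def2-SVP in the gas phase. The blind forecast of 14.0 kcal/mol for the barrier in electronic energy above the complex of the two partners at ωB97X-D/def2-TZVP//B3LYP-D3(BJ)/def2-SVP in the gas phase lies 1.2 kcal/mol under the calculated value and counts as a hit.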